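If you swap the group on the very carbon that receives a migrating hydrogen, what happens to the barrier? Start with the 2-furyl reaction as drawn: `c1coc([C:10]#[N+:2][CH-:6][C:7]2=[C:1]([CH3:3])CCC2)c1>>c1coc(/[CH:10]=[N:2]/[CH:6]=[C:7]2/CCC[C:1]2=[CH2:3])c1`. Read the labels. H3 sits on C3, the methyl carbon attached to C1, and C10 is the carbon bound to N2 and carrying the 2-furyl group. In this step H3-C3 breaks and H3-C10 forms. Now look at the partner, `CCC[C:10]#[N+:2][CH-:6][C:7]1=[C:1]([CH3:3])CCC1`. C10 carries a propyl group here, and that is the one change. Where does it sit relative to the reacting atoms? Directly on C10, an atom that gains a bond.

That leaves you with three open questions. What happens to the barrier? What do the two transition states look like? Where does each step end?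

Take the energies next, and note their convention: the setting, unless another is named: electronic energy, ωB97M-V/def2-TZVP//B3LYP-D3(BJ)/def2-SVP, the gas phase, with a barrier measured from the reactant at its lowest located minimum. So what does the swap do? From the propyl member to the 2-furyl member the barrier in electronic energy above the reactant at its lowest located minimum at ωB97M-V/def2-TZVP//B3LYP-D3(BJ)/def2-SVP in the gas phase goes up by 1.1 kcal/mol, from 17.0 kcal/mol to 18.1 kcal/mol.

Now turn to the transition states, where bond orders are Wiberg bond orders in the IAO basis and charges are IAO charges, at B3LYP-D3(BJ)/def2-SVP. Your eye goes to H3-C10, the bond at the changed carbon, and then to its partner H3-C3. How far has each come? H3-C3 and H3-C10 are about equally far along at the transition state of the propyl member, and at the transition state of the 2-furyl member, H3-C3 and H3-C10 are about equally far along. Where on the path do these saddle points stand? The transition state is central in both members. And what charge sits on C10, the atom bearing the group? Here the calculation finds a charge of 0.01 e on C10 at the transition state of the propyl member and a charge of -0.01 e on C10 at the transition state of the 2-furyl member. For the remaining measures at the saddle point, the two members are about the same in the mean share of their change in bond order that the two forming and breaking bonds have made, the charge on H3, the charge on C3 and the synchronicity, all at the transition state.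

Where does the step end? The 2-furyl product is `[CH2:3]=[C:1]1CCC/[C:7]1=[CH:6]/[N:2]=[CH:10]/c1ccco1`. Compare it with the reactant: C3-C1 rises to a double bond, C7-C6 rises to a double bond, C1-C7 drops to a single bond, and N2-C10 drops from a triple to a double bond. The propyl product is drawn in the same way. For the energy of the whole step, the reaction energy in electronic energy between the reactant and the product, each at its lowest located minimum at ωB97M-V/def2-TZVP//B3LYP-D3(BJ)/def2-SVP in the gas phase for the propyl member, -23.8 kcal/mol, and that for the 2-furyl member, -23.4 kcal/mol, are about the same.

Finally, go back to the barrier and take the energies from the geometry calculation itself: the barrier in electronic energy above the reactant at its lowest located minimum at B3LYP-D3(BJ)/def2-SVP in the gas phase for the propyl member, 14.1 kcal/mol, and that for the 2-furyl member, 14.8 kcal/mol, are about the same.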